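`O=C[C:7]([CH:1]=[CH2:9])=[CH2:5].CC/[CH:6]=[N:2]/C`

How high is the barrier of this step at each level of theory, and how far does each value lie from the one at the level where the structures were optimised?

The bonds change in a ring of six atoms at the saddle point, C5, C7, C1, C9, N2 and C6, in the step `O=C[C:7]([CH:1]=[CH2:9])=[CH2:5].CC/[CH:6]=[N:2]/C>>CC[C@@H:6]1[CH2:5][C:7](C=O)=[CH:1][CH2:9][N:2]1C`. The step drawn here, read from left to right, is a hetero-Diels-Alder reaction of a diene with a heterodienophile.

The structures can be read directly. In the first reactant, C5-C7 and C1-C9 are drawn double and C7-C1 is drawn single, with an aldehyde group on C7. In the second reactant, C6-N2 is drawn double, with an ethyl group on C6 and a methyl group on N2. Two bonds form: C5-C6 closes the ring at one end and C9-N2 closes it at the other. C5-C7 drops to a single bond, C1-C9 drops to a single bond and C6-N2 drops to a single bond, while C7-C1 rises to a double bond. The product is a six-membered ring that keeps the aldehyde group on C7, the ethyl group on C6 and the methyl group on N2. The transition state on this path is endo.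

The saddle point and the minima on both sides were optimised at B3LYP-D3(BJ)/def2-SVP. Every other level in this answer is a single point on those structures. Three questions are open. What barrier does each level give? What reaction energy goes with each level? By how much does each barrier differ from the barrier at the level of the optimisation?

The level is B3LYP-D3(BJ)/def2-SVP in the gas phase, the energies are given in electronic energy and a barrier is counted from the separated molecules, unless something else is named. The two reactants face an 18.2 kcal/mol barrier in electronic energy above the separated molecules at B3LYP-D3(BJ)/def2-SVP in the gas phase. The single points open with a 28.3 kcal/mol barrier in electronic energy above the separated molecules at B3LYP/6-31G(d)//B3LYP-D3(BJ)/def2-SVP in the gas phase. The next basis set in the series brings a 28.8 kcal/mol barrier in electronic energy above the separated molecules at B3LYP/def2-SVP//B3LYP-D3(BJ)/def2-SVP in the gas phase. The third single point gives a 21.5 kcal/mol barrier in electronic energy above the separated molecules at B3LYP-D3(BJ)/def2-TZVP//B3LYP-D3(BJ)/def2-SVP in the gas phase. The series closes with a 24.8 kcal/mol barrier in electronic energy above the separated molecules at ωB97X-D/def2-TZVP//B3LYP-D3(BJ)/def2-SVP in the gas phase.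

Now the reaction energies, taken in the same order. The step from the reactants to the product has a reaction energy of -36.6 kcal/mol in electronic energy between the separate, relaxed molecules of the two sides at B3LYP-D3(BJ)/def2-SVP in the gas phase. The first single point yields a reaction energy of -26.6 kcal/mol in electronic energy between the separate, relaxed molecules of the two sides at B3LYP/6-31G(d)//B3LYP-D3(BJ)/def2-SVP in the gas phase. The second yields a reaction energy of -27.8 kcal/mol in electronic energy between the separate, relaxed molecules of the two sides at B3LYP/def2-SVP//B3LYP-D3(BJ)/def2-SVP in the gas phase. The third comes to a reaction energy of -29.5 kcal/mol in electronic energy between the separate, relaxed molecules of the two sides at B3LYP-D3(BJ)/def2-TZVP//B3LYP-D3(BJ)/def2-SVP in the gas phase. The fourth comes to a reaction energy of -37.3 kcal/mol in electronic energy between the separate, relaxed molecules of the two sides at ωB97X-D/def2-TZVP//B3LYP-D3(BJ)/def2-SVP in the gas phase.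

The last question concerns the saddle point again, and the levels keep their order. For the first single point, with B3LYP-D3(BJ)/def2-SVP as the reference, B3LYP/6-31G(d)//B3LYP-D3(BJ)/def2-SVP gives a barrier, counted from the separated molecules, that is 10.1 kcal/mol higher, in electronic energy in the gas phase. For the second, with B3LYP-D3(BJ)/def2-SVP as the reference, B3LYP/def2-SVP//B3LYP-D3(BJ)/def2-SVP gives a barrier, counted from the separated molecules, that is 10.6 kcal/mol higher, in electronic energy in the gas phase. For the third, with B3LYP-D3(BJ)/def2-SVP as the reference, B3LYP-D3(BJ)/def2-TZVP//B3LYP-D3(BJ)/def2-SVP gives a barrier, counted from the separated molecules, that is 3.3 kcal/mol higher, in electronic energy in the gas phase. For the fourth, with B3LYP-D3(BJ)/def2-SVP as the reference, ωB97X-D/def2-TZVP//B3LYP-D3(BJ)/def2-SVP gives a barrier, counted from the separated molecules, that is 6.6 kcal/mol higher, in electronic energy in the gas phase.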